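Student: If I quote a barrier for this hydrogen shift, how far does the number depend on the level that I name with it?

Tutor: Let us begin with the molecule, `Fc1cc(F)cc([CH2:1]/[CH:6]=[CH:3]\[CH:9]=[CH2:8])c1`. C1 is a methylene carbon. On one side it carries the difluorophenyl ring, with the two fluorine atoms on the ring positions meta to the chain. On the other side it is joined to C6, the start of a diene chain that runs C6, C3, C9, C8 and ends in a terminal methylene group at C8. H1 sits on C1. In the product, `Fc1cc(F)cc(/[CH:1]=[CH:6]\[CH:3]=[CH:9]/[CH3:8])c1`, the same hydrogen sits on C8, which has become a methyl group.

Read the bonds off the two drawings. H1-C1 breaks and H1-C8 forms. Along the chain, C1-C6 rises to a double bond and C6-C3 drops to a single bond; C3-C9 rises to a double bond and C9-C8 drops to a single bond. The new diene now begins at C1, directly next to the ring. Everything happens in the same step, with one saddle point between reactant and product.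

Now to your question, which needs a convention for the energies: barriers are counted from the reactant at its lowest located minimum; unless something else is named they are given in electronic energy, in the gas phase, at B3LYP-D3(BJ)/def2-SVP. This level is also the one at which the saddle point and the minima on both sides were optimised; every other level is a single point on those structures.

What does leaving the geometry's own level do to the barrier? Start with the levels whose names keep the same functional part. In the calculation, going from B3LYP-D3(BJ)/def2-SVP to B3LYP-D3(BJ)/6-31G(d)//B3LYP-D3(BJ)/def2-SVP, in electronic energy in the gas phase, raises the barrier, counted from the reactant at its lowest located minimum, by 1.1 kcal/mol. With the next basis set in that family, going from B3LYP-D3(BJ)/def2-SVP to B3LYP-D3(BJ)/def2-TZVP//B3LYP-D3(BJ)/def2-SVP, in electronic energy in the gas phase, raises the barrier, counted from the reactant at its lowest located minimum, by 1.8 kcal/mol.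

Then come the two levels of the second family. For the one with the basis set named as before, going from B3LYP-D3(BJ)/def2-SVP to M06-2X/6-31G(d)//B3LYP-D3(BJ)/def2-SVP, in electronic energy in the gas phase, raises the barrier, counted from the reactant at its lowest located minimum, by 3.1 kcal/mol. For its partner, going from B3LYP-D3(BJ)/def2-SVP to M06-2X/6-311+G(d,p)//B3LYP-D3(BJ)/def2-SVP, in electronic energy in the gas phase, raises the barrier, counted from the reactant at its lowest located minimum, by 3.5 kcal/mol.

One level remains, and there going from B3LYP-D3(BJ)/def2-SVP to ωB97M-V/def2-TZVP//B3LYP-D3(BJ)/def2-SVP, in electronic energy in the gas phase, raises the barrier, counted from the reactant at its lowest located minimum, by 4.4 kcal/mol.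

How high, then, is the barrier at each level? For this hydrogen transfer from C1 to C8, keeping the structures of the saddle point and of the minima on both sides as B3LYP-D3(BJ)/def2-SVP gave them, the barrier in electronic energy above the reactant at its lowest located minimum in the gas phase is 33.3 kcal/mol at B3LYP-D3(BJ)/def2-SVP, 34.4 kcal/mol at B3LYP-D3(BJ)/6-31G(d), 35.1 kcal/mol at B3LYP-D3(BJ)/def2-TZVP, 36.8 kcal/mol at M06-2X/6-311+G(d,p), 36.5 kcal/mol at M06-2X/6-31G(d) and 37.7 kcal/mol at ωB97M-V/def2-TZVP.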